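Which ring of atoms holds the bonds that change in `C[C:4](=[CH2:5])[CH2:3]O.C=[C:9]=[NH:2]>>C=[C:9]([NH2:2])[CH2:5]/[C:4](C)=[CH:3]\O`?

In this step a carbon-carbon bond forms, a hydrogen-nitrogen bond forms, a carbon-hydrogen bond breaks, a carbon-carbon single bond becomes a double bond, a carbon-carbon double bond becomes a single bond and a carbon-nitrogen double bond becomes a single bond; the steps of its class, steps that start from two molecules, taken from a public data set and computed anew, all share this pattern of bonds between the same elements. In the steps of one class the same bonds change and the same ones share an atom; the members have at most 10 non-hydrogen atoms.

The ring at the saddle point has six reacting atoms: H3, C3, C4, C5, C9 and N2.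

What does each molecule bring to that ring? The alcohol `[CH2:5]=[C:4](C)[CH2:3]O` brings a chain of three carbons. C5 is its methylene end, double-bonded to C4. C4 carries a methyl group and is joined to C3. C3 carries the hydroxyl group and two hydrogens, and one of these is H3. The partner `C=[C:9]=[NH:2]` brings C9 and N2. C9 stands between a methylene end and N2, with a double bond to each, and N2 carries one hydrogen.

Which bonds change between these atoms? C5-C9 forms and joins the two molecules, with the methylene end of the alcohol bound to C9. C3-H3 breaks, and N2-H3 forms. C5-C4 drops to a single bond, C4-C3 rises to a double bond, and C9-N2 drops to a single bond.

What is new in the product `C=[C:9]([NH2:2])[CH2:5]/[C:4](C)=[CH:3]\O`? It has a chain of five carbons. C3 now bears the hydroxyl group and one hydrogen, C5 is a methylene group between C4 and C9, and N2 is an amino nitrogen with two hydrogens.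

B3LYP-D3(BJ)/def2-SVP for energies, geometries and harmonic frequencies alike, ideal gases at 298.15 K and 1 atm each; in this class two molecules meet at the saddle point, and barriers count from the separated molecules. From electronic to Gibbs free energy a barrier adds three changes: zero-point energy, thermal enthalpy, and entropy times minus the temperature. In free energy the barrier of this step reads 37.8 kcal/mol, in electronic energy 26.5 kcal/mol: they differ by the correction, +11.3 kcal/mol. Two molecules become one unit at the saddle point, so free motion turns into vibration: the entropy term alone comes to +12.5 kcal/mol. +11.7 kcal/mol is the median correction over 34 of the class's steps, and +10.7 kcal/mol to +12.2 kcal/mol holds four in five of them; the step told here lies inside that range. An estimate for a further step of the class: its electronic barrier and 11.7 kcal/mol on top, give or take 1.0 kcal/mol; at least four counted steps in five bear that out. Here: 26.5 kcal/mol plus 11.7 kcal/mol makes 38.2 kcal/mol, against 37.8 kcal/mol computed: 0.4 kcal/mol apart, inside the margin. B3LYP-D3(BJ)/def2-SVP puts this step's electronic barrier too low: on the same geometries ωB97M-V/def2-TZVP gives 34.5 kcal/mol.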